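The forecaster could see the structures of the step, `C/[N+:5]([CH2-:3])=[CH:1]\[C:9](C)=O.c1coc([C:6]#[CH:7])n1>>C[N:5]1[CH2:3][C:6](c2ncco2)=[CH:7][C@@H:1]1[C:9](C)=O`, and it was told which two bonds form, C1-C7 and C3-C6; it could see no number of the calculation.

The step drawn here, read from left to right, is a 1,3-dipolar cycloaddition of an azomethine ylide to an alkyne.

Partner A is `[CH2-:3]/[N+:5](C)=[CH:1]/[C:9](C)=O`, which bears C1, C3, N5 and C9, and partner B is `[CH:7]#[C:6]c1ncco1`, which bears C6 and C7.

What can anyone read off the drawing? C3 is the methylene end of partner A, bonded to N5. N5 also bears a methyl group, and C1 bears the acetyl group through C9. In partner B, C6 carries the oxazole ring and C7 is the terminal alkyne carbon. The product is drawn with a five-membered ring that holds one nitrogen. Three things then have to be known: the barrier, the lengths of the forming bonds and the look of the transition state.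

The forecaster reasoned that the unsubstituted end C3 should be the most nucleophilic atom present. It reasoned that the oxazole ring on C6 should polarise the triple bond and let incoming charge spread. The pairing of C3 with C6 was thought to run ahead, so C3-C6 should be the shorter forming bond. The acetyl group on C1 was thought to drain its nucleophilicity, and C1-C7 should stay the longer bond at the saddle point. The forecaster thought that the acetyl group should raise the barrier above that of an unstabilised ylide and that the oxazole ring should activate the alkyne. The forecaster judged the step strongly exothermic, and it expected an early transition state.

Each of these claims now has to face a number, and the energies need a convention. Unless the sentence names something else, read every energy as electronic energy at ωB97M-V/def2-TZVP on geometries from B3LYP-D3(BJ)/def2-SVP in the gas phase and every barrier as measured from the complex of the two partners.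

How high is the climb? The calculation gives a 6.3 kcal/mol barrier at ωB97M-V/def2-TZVP//B3LYP-D3(BJ)/def2-SVP in the gas phase, in electronic energy, above the complex of the two partners. The blind forecast of 13.5 kcal/mol for the barrier in electronic energy above the complex of the two partners at ωB97M-V/def2-TZVP//B3LYP-D3(BJ)/def2-SVP in the gas phase lies 7.2 kcal/mol over the calculated value.

And the energy of the whole step? It stands at a -72.0 kcal/mol reaction energy at ωB97M-V/def2-TZVP//B3LYP-D3(BJ)/def2-SVP in the gas phase, in electronic energy, between the minima at the two ends of the path.

What does reaching the saddle point ask of each partner? The electronic distortion energy of partner B at B3LYP-D3(BJ)/def2-SVP in the gas phase, 7.8 kcal/mol, is larger than that of partner A, 5.5 kcal/mol. Facing that cost is an electronic interaction energy of -16.3 kcal/mol between the two distorted partners at the transition state at B3LYP-D3(BJ)/def2-SVP in the gas phase.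

Now the geometry of the saddle point, bond by bond. The optimised structure has C1-C7 at 2.49 Å at the transition state. The forecast of 2.38 Å for C1-C7 is 0.11 Å shorter than the calculated value and counts as a hit. The other forming bond stands as C3-C6 at 2.39 Å. The forecast of 2.18 Å for C3-C6 is 0.21 Å shorter than the calculated value. Side by side, C1-C7 at the transition state, 2.49 Å, is longer than C3-C6, 2.39 Å. The path finishes with C1-C7 at 1.51 Å at the product end of the path and C3-C6 at 1.51 Å.

Which pair of frontier orbitals faces the narrower gap across the two partners? The gap from the HOMO of partner A to the LUMO of partner B at B3LYP-D3(BJ)/def2-SVP, 3.9 eV, is smaller than the gap from the HOMO of partner B to the LUMO of partner A at B3LYP-D3(BJ)/def2-SVP, 5.3 eV.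

How much charge has crossed between the partners at the saddle point? A definition is needed for that question: by bond order is meant the Wiberg bond order in the IAO basis, by charge the IAO charge, at B3LYP-D3(BJ)/def2-SVP. In the calculation, partner A has given up 0.15 e of charge at the transition state, and partner B has taken up 0.15 e of charge at the transition state.

A length alone leaves open how far a bond has changed, and the bond orders speak to that. The bond order of C1-C7 at the transition state, 0.21, and that of C3-C6, 0.22, are about the same. The triple bond of partner B shows C7-C6 with a bond order of 2.52 at the transition state. As for progress, C1-C7 stands at 20% of its change in bond order, and C3-C6 stands at 21% of its change in bond order. At the transition state, C3-C6 and C1-C7 are about equally far along, with a synchronicity of 0.97 at the transition state. The path runs in one stage. The two forming bonds have made 21% of their change in bond order on average at the transition state.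

That leaves the look of the transition state. The blind forecast that the transition state would be early holds: the transition state is early.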